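Problem. The reactant `C=NC(N)(N)NCC` falls apart into `N=C(N)N` and `C=NCC`, written with labels as `C=[N:1][C:5](N)(N)[NH:4][CH2:8]C>>N[C:5](N)=[NH:4].C=[N:1][CH2:8]C`. How high is the barrier, and is the transition state early, central or late? The convention for the answer: barriers are counted from the reactant as the data set optimised it on its own; unless something else is named they are given in electronic energy, in the gas phase, at B3LYP-D3/TZVP. The RGD1 data set reports no path followed from this saddle point at a DFT level; it assigned the saddle point to this reaction with a trained classifier; the energies, at B3LYP-D3/TZVP, are the set's own, and the bond orders and charges are ours, at B3LYP-D3(BJ)/def2-SVP on the set's geometries.

Solution. Begin with what is drawn. In the reactant C5 is a saturated carbon that carries four nitrogen atoms: two amino groups, the imine nitrogen N1 and the amine nitrogen N4. N4 bears the ethyl group through its methylene carbon C8. In the products the ethyl group sits on N1, and N1 and C5 belong to different molecules. So C8-N1 forms, C8-N4 breaks and C5-N1 breaks, and C5-N4 rises to a double bond. The four atoms N1, C5, N4 and C8 make up a four-membered ring at the saddle point.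

How costly should such a ring be? The forecaster reasoned that a saturated carbon handed from one nitrogen to another would have to be partly bonded to both at once, with poor overlap and with no lone pair or pi system of its own to help. It thought that the two amino groups on C5 would ease things somewhat by supporting positive character at C5 as C5-N1 stretches. The forecaster concluded that the barrier should stay large, though within what those helpers would allow. On the geometry, the forecaster pictured C5-N1 as substantially broken at the saddle point, and it expected the new C8-N1 contact to be long there.

Now the energies. For this step the calculation gives a barrier in electronic energy at B3LYP-D3/TZVP in the gas phase (above the reactant as the data set optimised it on its own) that comes to 80.0 kcal/mol. On the barrier: the blind forecast of 52.0 kcal/mol for the barrier in electronic energy at B3LYP-D3/TZVP in the gas phase (above the reactant as the data set optimised it on its own) was 28.0 kcal/mol too low. The balance between the two sides comes out as a reaction energy of -0.9 kcal/mol in electronic energy at B3LYP-D3/TZVP in the gas phase (between the molecules of the two sides, each as the data set optimised it on its own). For the way back the calculation gives an 80.9 kcal/mol reverse barrier in electronic energy at B3LYP-D3/TZVP in the gas phase (above the separate products, each as the data set optimised it on its own).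

Next, the shape of the four-membered ring. The calculated saddle point has C8-N1 at 2.04 Å and C8-N4 at 2.31 Å and C5-N1 at 1.53 Å at the transition state. On the new bond to the ethyl carbon: the forecast of 2.15 Å for C8-N1 was 0.11 Å too long, which counts as a hit. On the bond between the central carbon and the imine nitrogen: the forecast of 2.05 Å for C5-N1 was 0.52 Å too long.

How far has each bond changed in this picture? A word on the measures used: charges are IAO charges and bond orders are Wiberg bond orders in the IAO basis, at B3LYP-D3(BJ)/def2-SVP on the data set's geometries. For the two bonds at the ethyl carbon, C8-N1 has made 43% of its change in bond order at the transition state, and C8-N4 has made 60% of its change in bond order. For the third bond, C5-N1 has made 13% of its change in bond order. Comparing within the ring, at the transition state, C8-N1 is further along than C5-N1, and at the transition state, C8-N4 is further along than C5-N1. The calculation also gives a bond order of 1.11 for C5-N4 at the transition state. The charges tell where the electrons sit: the calculation finds a charge of -0.62 e on N4 and a charge of 0.41 e on C5.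

What remains is the position of the saddle point between the two sides. Over the ring, on average the three forming and breaking bonds stand at 39% of their change in bond order, and the transition state is early.

Answer: a barrier of 80.0 kcal/mol in electronic energy at B3LYP-D3/TZVP in the gas phase (above the reactant as the data set optimised it on its own); an early transition state.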